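In `N#C[c:3]1[cH:2][cH:7]o[cH:9]1` the cyano group sits on C3, a ring carbon next to C9 and C2. C7 and C9 both flank the ring oxygen and each carries one hydrogen. The partner `[CH2:5]=[CH2:1]` bears hydrogens alone. To reach `N#C[C:3]1=[CH:2][C@H:7]2O[C@@H:9]1[CH2:1][CH2:5]2`, C7-C5 forms and C9-C1 forms. C7-C2 drops to a single bond, C3-C9 drops to a single bond, C5-C1 drops to a single bond, and C2-C3 rises to a double bond. The reacting atoms make a ring of six at the saddle point.

How high would one put the climb from the structures alone? The forecaster reasoned that the furan ring gives up its cyclic stabilisation on the way and should therefore be a reluctant diene. It thought that the plain alkene offers no group to help the new bonds along. The forecaster judged that the cyano group, standing off the bond-forming carbons, would slightly worsen the match between the partners. For the reaction energy, the forecaster argued that two sigma bonds replace two pi bonds, but that the forfeited ring stabilisation and the bicyclic frame should take back part of the release. It expected the cyano group's conjugation with the new alkene to return some of it.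

A convention comes before any number: energies are given in electronic energy at ωB97M-V/def2-TZVP//B3LYP-D3(BJ)/def2-SVP in the gas phase, unless something else is named, and a barrier is counted from the separated molecules. For this saddle point the calculation finds a barrier of 21.9 kcal/mol in electronic energy above the separated molecules at ωB97M-V/def2-TZVP//B3LYP-D3(BJ)/def2-SVP in the gas phase. The blind forecast of 27.0 kcal/mol for the barrier in electronic energy above the separated molecules at ωB97M-V/def2-TZVP//B3LYP-D3(BJ)/def2-SVP in the gas phase was 5.1 kcal/mol too high. Across the whole step there is a reaction energy of -16.6 kcal/mol in electronic energy between the separate, relaxed molecules of the two sides at ωB97M-V/def2-TZVP//B3LYP-D3(BJ)/def2-SVP in the gas phase. On that side, the blind forecast of -14.0 kcal/mol for the reaction energy in electronic energy between the separate, relaxed molecules of the two sides at ωB97M-V/def2-TZVP//B3LYP-D3(BJ)/def2-SVP in the gas phase was 2.6 kcal/mol too high.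

What does the kind of energy do to the same saddle point? With vibrations in their ground state counted, going from electronic energy to electronic energy with zero-point energy at B3LYP-D3(BJ)/def2-SVP in the gas phase raises the barrier, counted from the separated molecules, by 2.0 kcal/mol. The enthalpy of activation is the difference in heat content between the saddle point and the starting molecules, thermal terms included. Here going from electronic energy to enthalpy at B3LYP-D3(BJ)/def2-SVP in the gas phase moves the barrier, counted from the separated molecules, by 0.8 kcal/mol, which counts as about the same. The next kind yields a barrier of 35.2 kcal/mol in free energy (harmonic, 1 atm) above the separated molecules at ωB97M-V/def2-TZVP//B3LYP-D3(BJ)/def2-SVP in the gas phase. A different handling of the soft vibrations leads to a barrier of 35.3 kcal/mol in free energy (low modes after Grimme, 1 atm) above the separated molecules at ωB97M-V/def2-TZVP//B3LYP-D3(BJ)/def2-SVP in the gas phase. Changing the standard state leaves a barrier of 33.3 kcal/mol in free energy (harmonic, 1 M) above the separated molecules at ωB97M-V/def2-TZVP//B3LYP-D3(BJ)/def2-SVP in the gas phase.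

What do other levels make of it? On the geometries optimised at B3LYP-D3(BJ)/def2-SVP, the saddle point's and those of the minima on both sides, the barrier in electronic energy above the separated molecules in the gas phase comes to 18.4 kcal/mol at B3LYP-D3(BJ)/def2-SVP, 23.7 kcal/mol at B3LYP/6-31G(d), 21.4 kcal/mol at B3LYP-D3(BJ)/def2-TZVP, 16.6 kcal/mol at PBE0-D3(BJ)/def2-TZVP and 21.9 kcal/mol at ωB97M-V/def2-TZVP.

And a surrounding medium? For the polar one, going from the gas phase to the SMD (solvation model based on density) continuum model of acetonitrile at B3LYP-D3(BJ)/def2-SVP, in electronic energy, moves the barrier, counted from the separated molecules, by 0.7 kcal/mol, which counts as about the same. For the other, going from the gas phase to the SMD (solvation model based on density) continuum model of toluene at B3LYP-D3(BJ)/def2-SVP, in electronic energy, moves the barrier, counted from the separated molecules, by 0.6 kcal/mol, which counts as about the same.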